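Two groups stand at the reacting atoms of `C[C:9](=O)[OH:1].NCC(O)(O)[CH3:3]>>C[C:9](=O)[CH2:3]C(O)(O)CN.[OH2:1]`: a carboxylic acid group, whose carbon C9 bears a methyl group, a carbonyl oxygen and the hydroxyl oxygen O1, and a methyl group, whose carbon C3 bears H3 and two other hydrogens and is joined to a carbon with two hydroxyl groups.

The class of this step gathers steps that start from two molecules, drawn from a public data set and recomputed alike, in each of which, as here, a carbon-carbon bond forms, a hydrogen-oxygen bond forms, a carbon-hydrogen bond breaks and a carbon-oxygen bond breaks. Of a structure only the changing bonds, and which of them have an atom in common, decide on membership; 10 non-hydrogen atoms is the largest member's size.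

One molecule, `C[C:9](=O)[OH:1]`, is acetic acid. The other, `[CH3:3]C(O)(O)CN`, is a chain of three carbons: C3 at one end, the carbon with the two hydroxyl groups in the middle, and at the far end a methylene group that carries a primary amino group. No formal charge is drawn on either molecule. C3 and C9 belong to different molecules, and the new carbon-carbon bond, C3-C9, joins them. C9-O1 breaks, and C3-H3 breaks. O1, which already bears one hydrogen, takes H3 as H3-O1 forms and becomes the oxygen of water, `[OH2:1]`. The hydrogen passes from carbon to oxygen, and the hydroxyl group passes from one carbon of the acid to a hydrogen of the other molecule's methyl group. At the saddle point the reacting atoms C3, C9, O1 and H3 form a ring of four atoms, in which each atom has a part in two of the changing bonds. The new molecule, `C[C:9](=O)[CH2:3]C(O)(O)CN`, is a ketone: C9 now bears C3 in place of O1, and C3 is a methylene group between the ketone carbonyl and the carbon with the two hydroxyl groups.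

Geometries from B3LYP-D3(BJ)/def2-SVP; on them electronic energies in the gas phase, barriers from the separated molecules. At B3LYP/def2-SVP this step's barrier is 88.3 kcal/mol, at B3LYP-D3(BJ)/def2-SVP 81.2 kcal/mol: a move by -7.1 kcal/mol. The 72 steps of its class computed alike show -5.5 kcal/mol in the median for that change, eight of ten between -7.0 kcal/mol and -4.1 kcal/mol: this step lies under the lower end of that span. Take the barrier at B3LYP/def2-SVP of a next step computed alike and add the median of its class; the barrier at B3LYP-D3(BJ)/def2-SVP should lie within 1.5 kcal/mol of that: it held in eight of ten or more of these steps. For this step the sum of 88.3 kcal/mol and the median is 82.8 kcal/mol; the barrier at B3LYP-D3(BJ)/def2-SVP is 81.2 kcal/mol, 1.6 kcal/mol away, outside the allowance; without the median the distance is 7.1 kcal/mol. This step belongs to the 72 steps counted.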